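The drawn structures set the question: `C[C@]1([C@]2(C(C=C([C@@H](CC)C)O2)=O)C(OC1)=O)[CH:1]=[CH2:8].C1CC(CCC1)[C:9]#[N+:4][O-:2]>>[N:4]1[O:2][C@H:1]([CH2:8][C:9]=1C1CCCCC1)[C@@]1(C)COC([C@@]12C(=O)C=C(O2)[C@H](C)CC)=O`

The substrate carries its terminal alkene, C1 and C8, on a ring carbon that also bears a methyl group. The cyclohexyl nitrile oxide has C9 bonded to N4 and N4 bonded to O2, with the cyclohexyl ring on C9. On the right, C8-C9 and C1-O2 form, C8-C1 falls to a single bond, and C9-N4 falls from a triple to a double bond. The product carries a new five-membered ring in which a nitrogen is bonded to an oxygen.

This is a cycloaddition of a nitrile oxide to a terminal alkene.

What would somebody expect from the structures? The forecaster was given the structures, the changing bonds, the method and what was asked, but no number. The forecaster reasoned that carbon-carbon bonding would run ahead in this mode, so C8-C9 should be the shorter contact. The forecaster reasoned that the quaternary carbon beside C1 would impede the approach of O2. That carbon-oxygen contact was expected to be the longer one, stretched further by the groups around C1.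

What height would that suggest? The forecaster reasoned from simple pairs of nitrile oxide and alkene. The alkene was thought to behave much like a simple terminal alkene. The hindrance at C1 should raise the barrier somewhat. The forecaster expected attractive dispersion contact between the two large partners to work the other way. These effects should roughly cancel, with dispersion winning slightly.

What is the barrier? Barriers are counted from the isolated molecules, as gas-phase electronic energy. The source of both energies and geometries is the neural network potential OrbMol v2. The potential aims to copy ωB97M-V/def2-TZVPD. Energies and geometries both carry a correction from a small network trained on related steps at the potential's target DFT level. For this step the climb comes out as a 10.7 kcal/mol barrier. The blind guess of 12.0 kcal/mol for the barrier came out 1.3 kcal/mol too high. One starting conformer underlies the barrier.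

How do the two sides of the drawn equation compare? The calculation gives a -49.8 kcal/mol reaction energy, between the separate, relaxed molecules of both sides.

Next come the bonds themselves. GFN2-xTB supplied both the charges and the Wiberg bond orders. The existing bonds show a bond order of 1.68 for C8-C1 at the transition state, a bond order of 2.11 for C9-N4 and a bond order of 1.35 for N4-O2. The new contacts show a bond order of 0.27 for C8-C9 and a bond order of 0.19 for C1-O2. As for charge, the substrate has given up electron density at the transition state, and the cyclohexyl nitrile oxide has taken up electron density at the transition state.

How long are the two new bonds? The finished bonds measure a C8-C9 distance of 1.51 Å at the path's end and a C1-O2 distance of 1.45 Å at the path's product end. For the forming carbon-carbon bond, the optimised structure has C8-C9 at 2.15 Å in the transition state. The guess of 2.25 Å for C8-C9 lay 0.10 Å too long.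

One distance remains. The forming carbon-oxygen bond comes in at a C1-O2 distance of 2.30 Å at the saddle. The forecast of 2.40 Å for C1-O2 came out 0.10 Å too long.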